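How high a barrier stands in front of the new bond in this step? Here it is as drawn: `[CH2:3]=[CH:7]COc1c([C@H]2CCCC(=O)C2)ccc([c:2]1)C(C)(C)CCCCCC>>C(CCC)CCC(C)(c1ccc([C@H]2CCCC(C2)=O)c2OC[C@@H:7]([c:2]12)[CH2:3])C`. Begin with the left side. C2 is a ring carbon carrying an unpaired electron. What are its neighbours? One ring carbon bears the oxygen, and the other bears a quaternary carbon with two methyl groups and a hexyl chain. Now follow the oxygen outward: it holds a methylene group, and that methylene holds C7, the inner carbon of the alkene, with C3 as its terminal carbon. The ketone ring stands on the aromatic ring too, next to the carbon that bears the oxygen, and its bonds stay as drawn.

What has to change? C7-C2 forms, and C3-C7 becomes single. In the product, C3 is a methylene end carrying the unpaired electron. Trace the new ring for yourself: from C2 to C7, on to the methylene, to the oxygen, to the ring carbon bearing it, and back to C2. As drawn, the step is a closure of a five-membered ring by an aryl radical onto an allyl group.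

So how far apart are the two carbons at the saddle point? You find C7-C2 at 2.29 Å at the transition state, and beside it C7-C2 at 1.53 Å at the path's product end. And the alkene bond? Set the three pictures side by side: C3-C7 at 1.32 Å at the path's reactant end, C3-C7 at 1.35 Å at the saddle and C3-C7 at 1.49 Å at the product end.

Now for the energies: gas-phase electronic energy is meant, measured from the minimum at the start of the path. Both energies and geometries were taken from OrbMol v2, a neural network potential. How high is the climb, then? The computation gives a barrier that comes to 5.2 kcal/mol. And where does the step finish? It comes with a reaction energy that comes to -29.2 kcal/mol between the path's two minima. The barrier rests on one starting conformer. The potential was fitted to ωB97M-V with def2-TZVPD.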